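Own notes, groups at the reacting atoms, in `COC[C:7](=[O:1])[N:4](C)[SiH:3](C)C>>COC/[C:7]([O:1][SiH:3](C)C)=[N:4]\C`: C7 bears a methoxymethyl group, a double bond to O1 and a single bond to N4; N4 bears a methyl group and Si3; Si3 bears two methyl groups and one hydrogen. As drawn, from left to right, this step is a 1,3-shift of a silyl group from nitrogen to oxygen. The left side is an amide with a silyl group on its nitrogen, and N4 has no hydrogen: its three neighbours are C7, the methyl carbon and Si3. O1 is a carbonyl oxygen there, with C7 as its one neighbour. The right side is a silyl imidate, an isomer of the amide. O1 has two neighbours in it, C7 and Si3, and N4 has two as well, C7 and the methyl carbon. Si3-O1 is the new bond on the product side. Si3-N4 breaks. N4-C7 rises to a double bond, and C7-O1 drops to a single bond. Si3 has O1, two methyl carbons and its hydrogen as neighbours on the right. Neither structure has a ring or a formal charge. Electronic energies in the gas phase are used throughout; the two levels differ in how the energy is computed, not in the structures: the geometries are those of B3LYP-D3(BJ)/def2-SVP; a reaction energy is the difference between the reactant and the product, each at its lowest located minimum. At M06-2X/def2-TZVP this step's reaction energy is 3.9 kcal/mol; at ωB97M-V/def2-TZVP it is 4.3 kcal/mol; that is a shift of +0.4 kcal/mol. Among the 198 steps counted for this class, shifts run from +0.5 kcal/mol to +1.4 kcal/mol in eight cases of ten, with a median of +0.9 kcal/mol; this step, one of those counted, lies under that span. As to a further step of the class, the reaction energy at ωB97M-V/def2-TZVP is estimated as the one at M06-2X/def2-TZVP plus 0.9 kcal/mol; 0.5 kcal/mol is the margin, that span's farthest reach from its median; what the margin covers is the shift's spread among the counted steps, not the error of either level. For this step the rule yields 3.9 kcal/mol plus 0.9 kcal/mol, that is 4.8 kcal/mol, against 4.3 kcal/mol at ωB97M-V/def2-TZVP, a gap of 0.5 kcal/mol, inside the margin; since the margin is the span's longer side, a step beyond the end nearer the median can still lie inside it.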